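The forecaster had the drawn structures, the list of bonds that change, and the method to be used; it had no energy, no length and no bond order from the calculation. The whole step is `C#[C:7][CH2:6][OH:8].CC(C)[C:9](C)=[O:5]>>[O:8]=[CH2:6].C#[C:7][C:9](C)(C(C)C)[OH:5]`. To fix the names, partner A is `C#[C:7][CH2:6][OH:8]`, which bears H8, C6, C7 and O8, and partner B is `C[C:9](=[O:5])C(C)C`, which bears O5 and C9.

Read off the drawing, the job is a swap. The alkynyl carbon C7 leaves the methylene carbon C6 and goes over to the ketone carbon C9, while H8 leaves O8 and goes over to O5. In bond terms, C9-C7 forms and O5-H8 forms, C6-C7 breaks and O8-H8 breaks. What remains of the alcohol is `[CH2:6]=[O:8]`, and the ketone ends up as `C#[C:7][C:9](C)([OH:5])C(C)C`. The reacting atoms H8, O8, C6, C7, C9 and O5 close a ring of six atoms at the transition state.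

The forecaster reasoned that, with no metal or acid to help, a carbon-carbon single bond would have to be stretched a good deal before the new one gave anything back. It expected the linear alkynyl carbon to be able to bridge C6 and C9 at long distances. It thought that trading a primary alcohol and a ketone for a tertiary alcohol and formaldehyde should leave the energy balance near even. With no pull either way, the forecaster concluded that the transition state should sit in the middle of the path. There it expected both bonds to C7 to be long, with the forming C9-C7 the longer of the two. For the barrier it guessed a value typical of neutral transfers of a carbon group with a hydrogen shift, and it expected the methyl and isopropyl groups on C9 to add something on top.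

Now the optimised saddle point, starting with the carbon that moves. The new bond is found with C9-C7 at 1.77 Å at the transition state, against C9-C7 at 1.48 Å at the product end of the path. The blind forecast of 2.15 Å for C9-C7 at the transition state was 0.38 Å too long. The bond that C7 gives up shows C6-C7 at 1.69 Å, and it started with C6-C7 at 1.47 Å at the reactant end of the path. On this distance, the blind forecast of 2.05 Å for C6-C7 at the transition state was 0.36 Å too long. The hydrogen lies between its two oxygens, with O5-H8 at 1.15 Å and O8-H8 at 1.23 Å.

How far along is each bond? A word on terms: by bond order is meant the Wiberg bond order in the IAO basis, by charge the IAO charge, at B3LYP-D3(BJ)/def2-SVP. For the carbon pair, C9-C7 stands at 62% of its change in bond order at the transition state, while C6-C7 stands at 31% of its change in bond order. For the hydrogen pair, O5-H8 stands at 55% of its change in bond order and O8-H8 stands at 55% of its change in bond order. Over the whole ring, the four forming and breaking bonds have made 51% of their change in bond order on average. Concerning the place of the saddle point on the path, the blind forecast that the transition state would be central holds: the transition state is central.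

That leaves the energies, and the convention comes with them: what follows is electronic energy at ωB97M-V/def2-TZVP on geometries from B3LYP-D3(BJ)/def2-SVP in the gas phase wherever nothing else is named, with each barrier counted from the complex of the two partners. The balance between the two ends is a reaction energy in electronic energy between the minima at the two ends of the path at ωB97M-V/def2-TZVP//B3LYP-D3(BJ)/def2-SVP in the gas phase that comes to 9.2 kcal/mol. At this level and between these minima, the step is more uphill than the near-even balance that the forecaster expected. Splitting the climb from the separated molecules into its parts, the 57.7 kcal/mol of electronic energy to distort partner A, the 29.2 kcal/mol of electronic energy to distort partner B and the electronic interaction energy of -48.9 kcal/mol between them add up to the barrier of 38.0 kcal/mol in electronic energy above the separated molecules at B3LYP-D3(BJ)/def2-SVP in the gas phase. From the complex, the step has a barrier of 55.9 kcal/mol in electronic energy above the complex of the two partners at ωB97M-V/def2-TZVP//B3LYP-D3(BJ)/def2-SVP in the gas phase. The blind forecast of 42.0 kcal/mol for the barrier in electronic energy above the complex of the two partners at ωB97M-V/def2-TZVP//B3LYP-D3(BJ)/def2-SVP in the gas phase was 13.9 kcal/mol too low.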